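As drawn in `COc1ccc([N:4]=[N+:3]=[N-:2])cc1.O=C[CH:8]=[CH2:5]>>COc1ccc([N:4]2[N:3]=[N:2][C@H:8](C=O)[CH2:5]2)cc1`, the ring with its para-methoxy group sits on N4 at one end of the azide, N2 at the other end bears no substituent, and the aldehyde group sits on C8 of the alkene, next to the methylene end C5. As drawn, from left to right, this step is a 1,3-dipolar cycloaddition of an azide to an alkene. The product holds a five-membered ring with N4-C5 and N2-C8 as new bonds, and C5-C8 and N3-N4 each drop to a single bond.

The forecaster judged the barrier from the pairing of an electron-rich azide with an activated alkene. It reasoned that unequal bond formation and the lost conjugation of the alkene partner would add to that barrier. The forecaster reasoned that two pi bonds becoming two sigma bonds would favour the product. It expected the new ring and the lost conjugation of the aryl azide to temper that gain, and it still expected an exothermic step.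

For what follows, the level is ωB97M-V/def2-TZVP//B3LYP-D3(BJ)/def2-SVP in the gas phase, the energies are given in electronic energy and a barrier is counted from the separated molecules, unless something else is named. The calculation gives a barrier of 16.1 kcal/mol in electronic energy above the separated molecules at ωB97M-V/def2-TZVP//B3LYP-D3(BJ)/def2-SVP in the gas phase. The blind forecast of 20.0 kcal/mol for the barrier in electronic energy above the separated molecules at ωB97M-V/def2-TZVP//B3LYP-D3(BJ)/def2-SVP in the gas phase lies 3.9 kcal/mol over the calculated value.

That figure depends on its starting point. A second zero gives the same saddle point a barrier of 19.2 kcal/mol in electronic energy above the complex of the two partners at ωB97M-V/def2-TZVP//B3LYP-D3(BJ)/def2-SVP in the gas phase. The gap between the two zeros can also be stated at the level of the geometries: counted from the complex of the two partners the barrier in electronic energy at B3LYP-D3(BJ)/def2-SVP in the gas phase is 5.6 kcal/mol higher than counted from the separated molecules. The depth of the complex is no sharp number here: in a double-zeta basis close partners borrow each other's basis functions, and that lowers both the complex and the transition state by a few kcal/mol against the separated molecules.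

The level of theory is the next thing that can change. One set of structures, the saddle point and the minima on both sides as optimised at B3LYP-D3(BJ)/def2-SVP, gives a barrier in electronic energy above the separated molecules in the gas phase of 10.4 kcal/mol at B3LYP-D3(BJ)/def2-SVP, 14.4 kcal/mol at B3LYP-D3(BJ)/def2-TZVP, 9.8 kcal/mol at PBE0-D3(BJ)/def2-SVP, 18.2 kcal/mol at ωB97X-D/def2-TZVP and 16.1 kcal/mol at ωB97M-V/def2-TZVP. The level of the geometries serves as the reference for three shifts. Going from B3LYP-D3(BJ)/def2-SVP to B3LYP-D3(BJ)/def2-TZVP//B3LYP-D3(BJ)/def2-SVP, in electronic energy in the gas phase, raises the barrier, counted from the separated molecules, by 4.0 kcal/mol. Next, going from B3LYP-D3(BJ)/def2-SVP to PBE0-D3(BJ)/def2-SVP//B3LYP-D3(BJ)/def2-SVP, in electronic energy in the gas phase, moves the barrier, counted from the separated molecules, by 0.6 kcal/mol: the two values count as about the same. Then, going from B3LYP-D3(BJ)/def2-SVP to ωB97X-D/def2-TZVP//B3LYP-D3(BJ)/def2-SVP, in electronic energy in the gas phase, raises the barrier, counted from the separated molecules, by 7.8 kcal/mol.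

Continuum media come last. The barrier, counted from the separated molecules, moves by 0.3 kcal/mol on the way from the gas phase into the SMD (solvation model based on density) continuum model of acetonitrile, at B3LYP-D3(BJ)/def2-SVP, in electronic energy: the two values count as about the same. The barrier, counted from the separated molecules, moves by 0.6 kcal/mol on the way from the gas phase into a conductor-like polarizable continuum model of toluene, at B3LYP-D3(BJ)/def2-SVP, in electronic energy: the two values count as about the same. The barrier, counted from the separated molecules, moves by 0.7 kcal/mol on the way from the gas phase into the SMD (solvation model based on density) continuum model of toluene, at B3LYP-D3(BJ)/def2-SVP, in electronic energy: the two values count as about the same.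

The remaining question is where the step leads. The path closes with a reaction energy of -19.4 kcal/mol in electronic energy between the minima at the two ends of the path at B3LYP-D3(BJ)/def2-SVP in the gas phase. It also comes to a reaction energy of -24.5 kcal/mol in electronic energy between the minima at the two ends of the path at ωB97M-V/def2-TZVP//B3LYP-D3(BJ)/def2-SVP in the gas phase. The step further has a reaction energy of -27.6 kcal/mol in electronic energy between the separate, relaxed molecules of the two sides at ωB97M-V/def2-TZVP//B3LYP-D3(BJ)/def2-SVP in the gas phase. The blind forecast of -25.0 kcal/mol for the reaction energy in electronic energy between the separate, relaxed molecules of the two sides at ωB97M-V/def2-TZVP//B3LYP-D3(BJ)/def2-SVP in the gas phase lies 2.6 kcal/mol over the calculated value.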